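The methyl member: `C[C:8]#[N+:7][S-:5].CO[C:9]#[CH:2]>>CO[c:9]1[c:8](C)[n:7][s:5][cH:2]1`. The hydrogen member: `[CH:8]#[N+:7][S-:5].CO[C:9]#[CH:2]>>CO[c:9]1[cH:8][n:7][s:5][cH:2]1`. The pair shown is made of two reactions of a single class: from left to right as drawn, a 1,3-dipolar cycloaddition of a nitrile sulfide to an alkyne each time.

A single change separates the two members: the methyl member has a methyl group on C8, and the hydrogen member has a hydrogen atom there. In each member the left-hand side holds two molecules, a nitrile sulfide with the chain C8, N7, S5 and an alkyne with C9 and C2, whose C9 bears a methoxy group. N7 carries a positive formal charge and S5 a negative one. The right-hand side holds one molecule, a five-membered ring of C9, C8, N7, S5 and C2, free of formal charges. Two new bonds are present there, C8-C9 and S5-C2. C8-N7 and C9-C2, drawn triple on the left-hand side, are ring bonds on the right-hand side. The changed group stands on C8, an atom whose bonds change, on both sides: on the left-hand side C8 is an end of the nitrile sulfide, and on the right-hand side it is the ring atom that joins N7 and C9.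

The four numbers rest on the structures optimised at B3LYP-D3(BJ)/def2-SVP; either member's reaction energy is a difference between the separate, relaxed molecules of the two sides: right-hand side less left-hand side; which member has the lower, that is the more negative, reaction energy is said only for differences above 1.0 kcal/mol; the reaction energies compared are electronic ones, for the gas phase. The methyl member has a reaction energy of -87.0 kcal/mol at B3LYP-D3(BJ)/def2-SVP, the hydrogen member one of -90.2 kcal/mol; the two differ by 3.2 kcal/mol, with the hydrogen member the lower. Taken at B3LYP-D3(BJ)/def2-TZVP, the reaction energy is -84.6 kcal/mol in the methyl member's case and -88.4 kcal/mol in the hydrogen member's; the hydrogen member's reaction energy is the lower of the two, by 3.8 kcal/mol. On paper, the hydrogen member's reaction forwards and the methyl member's backwards add up to an exchange, whose energy is the hydrogen member's reaction energy less the methyl member's. As the level changes, the methyl member's reaction energy shifts by +2.4 kcal/mol, the hydrogen member's by +1.8 kcal/mol; the difference reads -3.2 kcal/mol at B3LYP-D3(BJ)/def2-SVP and -3.8 kcal/mol at B3LYP-D3(BJ)/def2-TZVP and so changes by 0.6 kcal/mol. The count for this class covers 363 pairs built from 281 reactions: the median shift of a reaction energy is 2.7 kcal/mol in size, the median change of a difference 0.3 kcal/mol; eight in ten differences change by 0.7 kcal/mol or less; ranking is possible at B3LYP-D3(BJ)/def2-SVP for 186 pairs: at B3LYP-D3(BJ)/def2-TZVP the ranking comes out the same in 179, opposite in none, too close to call in 7; this pair was itself counted. For one more pair from the class, no correction is applied: the difference at B3LYP-D3(BJ)/def2-SVP is taken over at B3LYP-D3(BJ)/def2-TZVP, and eight times out of ten that misses by 0.7 kcal/mol or less; the lower member stays the lower in 179 of 186 pairs that can be ranked; the 0.3 kcal/mol of a difference compares with 2.7 kcal/mol for a reaction energy on its own: at least double; agreement between the two settings is counted; the accuracy of either level is a separate matter. Held against that rule, this pair's difference changes by 0.6 kcal/mol, within the rule's 0.7 kcal/mol; the hydrogen member stays the lower member, at B3LYP-D3(BJ)/def2-SVP and at B3LYP-D3(BJ)/def2-TZVP.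

How often such an estimate holds was counted on some computed cases of the class; for further cases it may hold less often.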